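`C[N:5]1C(=O)[C:3](O)=[CH:9][C:1]1=O`

A methyl group on N5, a hydroxyl group on C3, a carbonyl oxygen on C1 and one hydrogen on C9: that is what you read off the left side of `C[N:5]1C(=O)[C:3](O)=[CH:9][C:1]1=O>>C[N:5]1C(=O)[C:3]1(O)[CH:9]=[C:1]=O`. What is called its class here: steps of two public data sets, computed anew, whose bonds form, break and change in order between the same elements and in the same pattern as this one's. What is the molecule on the left? It is a cyclic imide with five ring atoms: N5, C1, C9, C3 and a second carbonyl carbon that bears no label and takes part in none of the bond changes. N5 is bonded to both carbonyl carbons and to its methyl group. C3 and C9 share the double bond of the ring, and the hydroxyl group on that double bond makes C3 an enol carbon. How are N5 and C3 related in this ring? They are not bonded to each other; the unlabelled carbonyl carbon stands between them.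

Which bonds change? One forms, one breaks, and two change order. N5-C3 forms, and N5-C1 breaks, which opens the imide at C1. C3-C9 drops to a single bond. C1-C9 rises to a double bond. At the saddle point the reacting atoms N5, C3, C9 and C1 form a ring of four atoms. Does any hydrogen change place? None does: the hydroxyl hydrogen stays on its oxygen, C9 keeps its hydrogen, and C1 keeps its oxygen as well.

What is new in the product? You now have a three-membered ring of N5, C3 and the unlabelled carbonyl carbon, an aziridinone, and C3 bears the hydroxyl group and a ketene chain, in which C9 is doubly bonded to C1 and C1 doubly bonded to its oxygen.

On geometries from B3LYP-D3(BJ)/def2-SVP throughout: electronic energies in the gas phase, with barriers from the minimum at the reactant end of the path. Between M06-2X/def2-TZVP and ωB97M-V/def2-TZVP this step's barrier moves by -0.2 kcal/mol: from 75.5 kcal/mol to 75.3 kcal/mol. Over 181 steps of the class, computed alike, that change has a median of -1.5 kcal/mol; its middle eight tenths run from -2.2 kcal/mol to -0.9 kcal/mol: this step lies over the upper end of that span. The barrier at M06-2X/def2-TZVP with the class's median added came within 0.7 kcal/mol of the barrier at ωB97M-V/def2-TZVP in eight of ten or more of these steps: allow for as much on a next step of the class. For this step the sum is 74.0 kcal/mol and the barrier at ωB97M-V/def2-TZVP 75.3 kcal/mol: 1.3 kcal/mol apart, outside the allowance; without the median added the miss is 0.2 kcal/mol; this step is one of the 181 steps counted.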